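What can be read off the drawings before any number is asked for? One reactant is `[NH2+:3]=[CH-:8]`: C8 carries a formal negative charge and one hydrogen, N3 a formal positive charge and two hydrogens, one of them H3. The other reactant is `C[C:5](O)=[C:2](C)C`: C2 bears two methyl groups, C5 a methyl and a hydroxyl group, and a double bond joins them. The product `[H]/[N:3]=[CH:8]/[C:2](C)(C)[CH:5](C)O` is one molecule. Between the two drawings C2-C8 forms, C5-H3 forms, N3-H3 breaks, and C2-C5 drops to a single bond. The reacting atoms C8, N3, H3, C5 and C2 make a ring of five.

What would one expect from the structures alone? The forecaster reasoned that the product should lie well below the reactants in energy. It reasoned that the hydroxyl group should push electron density onto C2, and that C8, itself thought to be nucleophilic, should meet C2 reluctantly. The forecaster thought that H3 would sooner go to C2 than to C5. The forecaster judged that the fully substituted double bond should add to the cost, and it weighed these against the driving force to guess a middling barrier. The forecaster argued that C5 could take H3 only once electrons from the double bond had gathered there. It therefore expected C2-C8 to be further along than C5-H3 at the saddle point, with H3 sitting mainly on N3 and kept fairly near C5 by the ring.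

The RGD1 data set reports no path followed from this saddle point at a DFT level; it assigned the saddle point to this reaction with a trained classifier. The saddle point and the energies are the set's: electronic energies at B3LYP-D3/TZVP in the gas phase, each side as the set optimised it, each molecule on its own. Ours, at B3LYP-D3(BJ)/def2-SVP on the set's geometries, are the bond orders (Wiberg, IAO basis) and the IAO charges.

How long are the three changing bonds at the saddle point? The optimised structure has 2.18 Å for C2-C8 and 1.55 Å for C5-H3 and 1.18 Å for N3-H3 at the transition state. For the carbon-carbon distance, the forecast of 2.05 Å for C2-C8 is 0.13 Å shorter than the calculated value and counts as a hit. The forecast of 1.75 Å for C5-H3 is 0.20 Å longer than the calculated value.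

How far has each bond come? By bond order, C2-C8 has made 39% of its change in bond order, and C5-H3 has made 31% of its change in bond order. For the hydrogen's two bonds, N3-H3 and C5-H3 are about equally far along at the transition state. As to the two forming bonds, the blind forecast that C2-C8 would be further along than C5-H3 at the transition state has the numbers leaning in its favour: the bond orders put C2-C8 ahead, though it does not lead by enough on every measure for a firm call.

How high is the climb? The calculation finds a barrier of 20.0 kcal/mol above the separate reactants. On that height, the blind forecast of 12.0 kcal/mol for the barrier lies 8.0 kcal/mol under the calculated value. How do the two sides compare? The step comes with a -56.6 kcal/mol reaction energy. The way back faces a reverse barrier of 76.6 kcal/mol above the product.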